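The discussion here stays with a single computed path and with what that path can show. At its reactant end stands the tetrazole `COC(OC)[c:3]1[n:1][n:8][n:7](-c2ccccc2)[n:9]1`, a five-membered ring of one carbon and four nitrogen atoms. Going round the ring from C3, one meets N1, N8, N7 and N9, and N9 is bonded back to C3. C3 carries a dimethoxymethyl group, and N7 carries a phenyl group. The step as drawn is `COC(OC)[c:3]1[n:1][n:8][n:7](-c2ccccc2)[n:9]1>>COC(OC)[C:3]#[N+:9][N-:7]c1ccccc1.[N:1]#[N:8]`. The step drawn here, read from left to right, is a loss of dinitrogen from a 2,5-disubstituted tetrazole to a nitrile imine.

Two ring bonds break in the drawing, C3-N1 and N7-N8. Each of them ties one of the atoms N1 and N8 to the rest of the ring, and those two atoms are bonded to each other, so they depart as `N#N`. What remains is the nitrile imine `COC([C:3]#[N+:9][N-:7]c1ccccc1)OC`: N9 stays bonded to both C3 and N7, the link between C3 and N9 is drawn as a triple bond, N9 bears a positive formal charge and N7 a negative one. The substituents stay where they were, the dimethoxymethyl group on C3 and the phenyl group on N7.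

Two conventions apply to everything that comes next. Bond orders are Wiberg bond orders in the IAO basis and charges are IAO charges. Barriers are counted from the minimum at the reactant end of the path; unless something else is named they are given in electronic energy, in the gas phase, at B3LYP-D3(BJ)/def2-SVP. The two bonds to watch are C3-N1 and N7-N8, and in the calculation 3% into the stretch of the path in which the bonds change, the electronic energy at B3LYP-D3(BJ)/def2-SVP in the gas phase stands at 12.6 kcal/mol above the minimum at the reactant end of the path; C3-N1 is 1.37 Å long (bond order 1.29), N7-N8 is 1.46 Å long (1.14).

Do these two bonds change together or one after the other? Along the path N7-N8 changes before C3-N1. N7-N8 is half changed at 29% of the stretch of the path in which the bonds change, and C3-N1 is half changed at 57% of that stretch. The path has a single stage.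

Where does the transition state lie? The transition state lies at 62% of the stretch of the path in which the bonds change. Judged by how far the bond changes have come, the transition state is late.

How high is the barrier there? The calculation gives a barrier in electronic energy above the minimum at the reactant end of the path at B3LYP-D3(BJ)/def2-SVP in the gas phase that comes to 39.3 kcal/mol. Beside it stands a barrier in electronic energy above the minimum at the reactant end of the path at ωB97M-V/def2-TZVP//B3LYP-D3(BJ)/def2-SVP in the gas phase that comes to 47.5 kcal/mol.

The atoms to look at next are C3 and N1, then N7 and N8, and along the computed path 75% into the stretch of the path in which the bonds change, the electronic energy at B3LYP-D3(BJ)/def2-SVP in the gas phase stands at 36.1 kcal/mol above the minimum at the reactant end of the path; C3-N1 is 2.02 Å long (bond order 0.27), N7-N8 is 2.35 Å long (0.16). The point at 75% of that stretch is not the path's end: its energy stands 17.5 kcal/mol above the minimum at the product end of the path. The step comes out with an 18.6 kcal/mol reaction energy in electronic energy between the minima at the two ends of the path at B3LYP-D3(BJ)/def2-SVP in the gas phase.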